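Begin at the reactant end of the path, with the two molecules drawn side by side: `C1CC1[C:9]#[N+:1][O-:2]` and `C1CC1[C:8]#[CH:5]`. The whole step, with labels on the atoms that take part, is `C1CC1[C:9]#[N+:1][O-:2].C1CC1[C:8]#[CH:5]>>C1CC1[c:9]1[n:1][o:2][cH:5][c:8]1C1CC1`. As drawn, from left to right, this step is a 1,3-dipolar cycloaddition of a nitrile oxide to an alkyne.

Now go through the drawing atom by atom. In the nitrile oxide, C9 carries a three-membered carbon ring and has a triple bond to N1. N1 carries the positive charge and is bonded to O2, which carries the negative charge. In the alkyne, C8 carries a second three-membered carbon ring and has a triple bond to C5, the end carbon with its hydrogen. In the product, `[cH:5]1[o:2][n:1][c:9](C2CC2)[c:8]1C1CC1`, C9, N1, O2, C5 and C8 make up a five-membered ring, and both three-membered rings are still there, one on C9 and one on C8. Two bonds form: C9-C8, which joins the two carbons that carry the three-membered rings, and O2-C5, which joins the oxygen to the end carbon. C9-N1 and C8-C5 are triple on the left of the drawing and ring bonds on the right, and N1-O2 stands in the ring as well.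

The drawing gives the atoms; the energy along the way has to come from the calculation. A word on the numbers: unless something else is named, an energy here is an electronic energy at B3LYP-D3(BJ)/def2-SVP in the gas phase and a barrier is counted from the complex of the two partners. Also, bond orders are Wiberg bond orders in the IAO basis and charges are IAO charges.

Take the two pairs of atoms, C9 with C8 and O2 with C5. At 1% of the stretch of the path in which the bonds change, the electronic energy at B3LYP-D3(BJ)/def2-SVP in the gas phase is 13.7 kcal/mol above the complex of the two partners, with C9-C8 at 2.53 Å (bond order 0.07), O2-C5 at 2.51 Å (0.07).

Where does the transition state lie? The transition state is reached at 25% of the stretch of the path in which the bonds change. There, C9, N1, O2, C5 and C8 form a ring of five atoms.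

How high is that point? The climb comes out as an 18.5 kcal/mol barrier at B3LYP-D3(BJ)/def2-SVP in the gas phase, in electronic energy, above the complex of the two partners. Beside it stands a 21.0 kcal/mol barrier at ωB97M-V/def2-TZVP//B3LYP-D3(BJ)/def2-SVP in the gas phase, in electronic energy, above the complex of the two partners.

How far have the bond changes come at that point? Judged by how far the bond changes have come at the transition state, 20% on average (under 40% early, over 60% late), the transition state is early; the per cent of the stretch says where it lies on the way, which is another measure. The path runs in one stage.

Go on past the top and keep your eye on C9 with C8 and O2 with C5. At 77% of the stretch of the path in which the bonds change, the electronic energy at B3LYP-D3(BJ)/def2-SVP in the gas phase is 30.5 kcal/mol below the complex of the two partners, with C9-C8 at 1.60 Å (bond order 1.00), O2-C5 at 1.75 Å (0.85). At 77% of that stretch the path is not yet at its end: the energy there lies 42.3 kcal/mol above the minimum at the product end of the path. The calculation gives a -72.8 kcal/mol reaction energy at B3LYP-D3(BJ)/def2-SVP in the gas phase, in electronic energy, between the minima at the two ends of the path.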